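A: In `O[CH:5]=[O:2].C/[CH:4]=[CH:9]/C>>C[C@H:4]1[C@@H:5](O)[O:2][C@@H:9]1C`, with C4-C5 and C9-O2 to be made and C9-C4 and C5-O2 to drop to single bonds, how far apart do the barriers of the two calculations lie, and what do I allow on a next step of this kind?

B: A class here gathers steps in which the same bonds change; in this step a carbon-carbon bond forms, a carbon-oxygen bond forms, a carbon-carbon double bond becomes a single bond and a carbon-oxygen double bond becomes a single bond; its fellow members are steps that start from two molecules, from a public data set, recomputed here. The sorting looks at the changing bonds and at which of them share an atom, at nothing beyond in the molecules; the members hold up to 10 non-hydrogen atoms. Now the two molecules. Formic acid, `[O:2]=[CH:5]O`, brings C5 and O2: C5 carries one hydrogen and a hydroxyl group and is double-bonded to O2. The alkene, `C/[CH:4]=[CH:9]/C`, brings C4 and C9, the two ends of its double bond; each carries one hydrogen and one methyl group, and the two methyl groups are drawn trans. The new bonds cross between the molecules: C4 takes the carbon of the acid and C9 takes its carbonyl oxygen. At the saddle point the four reacting atoms C4, C5, O2 and C9 stand in a ring. The product is an oxetane, a four-membered ring of three carbons and one oxygen. In it O2 links C5 to C9, C5 now bears the hydroxyl group and its hydrogen, C4 and C9 each bear a methyl group and a hydrogen, and all three ring carbons are drawn with defined stereochemistry.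

Barriers from the separated molecules, in electronic energy, in the gas phase, on geometries optimised at B3LYP-D3(BJ)/def2-SVP. From B3LYP-D3(BJ)/def2-SVP to ωB97M-V/def2-TZVP this step's barrier goes from 53.7 kcal/mol to 54.7 kcal/mol: by +1.0 kcal/mol. The class's own record, 193 steps computed alike: a median move of +1.0 kcal/mol, eight of ten from -0.5 kcal/mol to +3.1 kcal/mol: this step lies inside that span. The class's median move, +1.0 kcal/mol, is smaller than the allowance, so it is the allowance that counts; for a next step computed alike expect the barrier at ωB97M-V/def2-TZVP within 2.1 kcal/mol of its barrier at B3LYP-D3(BJ)/def2-SVP plus the class's median: of the steps counted, eight of ten or more bear that out. With nothing added this step's barriers at B3LYP-D3(BJ)/def2-SVP and at ωB97M-V/def2-TZVP lie 1.0 kcal/mol apart; adding the median gives 54.7 kcal/mol and leaves 0.0 kcal/mol: within the allowance. This step is one of the 193 steps counted.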